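`O=C(NCC[C:4](c1ccccc1F)=[O:7])Nc1ccc(Br)cn1.[IrH+:3]<-1<-2<-3<-4<-5([N:1](S(=O)(=O)C)CC[NH2:5]5)<-[c]5(C)[c]4(C)[c]3(C)[c]2([c-]51C)C`

Start at the metal, with the groups around Ir3 in this iridium hydride complex and its ketone partner: `O=C(NCC[C:4](c1ccccc1F)=[O:7])Nc1ccc(Br)cn1.[IrH+:3]<-1<-2<-3<-4<-5([N:1](S(=O)(=O)C)CC[NH2:5]5)<-[c]5(C)[c]4(C)[c]3(C)[c]2([c-]51C)C>>O=C(NCC[C@H:4](c1ccccc1F)[OH:7])Nc1ccc(Br)cn1.[Ir+:3]<-1<-2<-3<-45([NH:5]CC[N:1]5S(C)(=O)=O)<-[c-]5(C)[c]4([c]3(C)[c]2(C)[c]15C)C`. In the starting complex Ir3 bears pentamethylcyclopentadienyl and a mesylated ethylenediamine. Ir3 also holds H3 directly, and N5, the amine end of the chelate, holds H5 alongside one further hydrogen, while N1 is the sulfonyl end. In the ketone partner, C4 is bonded to O7, to an aryl ring carrying a fluorine, and to a chain of methylene groups that leads through a urea to a pyridine ring carrying a bromine. The whole is neutral, as the charges drawn on the metal and on its ring cancel. The source of both geometries and energies is OrbMol v2, which is a neural network potential. At the start and at the end the two molecules form a single complex. The drawing shows a transfer of two hydrogens, one from iridium and one from nitrogen, to a carbonyl group. By the drawing, C4-H3 and O7-H5 form while Ir3-H3 and N5-H5 break. In the drawing the organic product is an alcohol with C4 as its stereocentre, and the metal partner keeps both nitrogens on Ir3.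

Questions for my notes. How far has each hydrogen moved from its donor at the saddle point? Does the hydride reach carbon ahead of the proton reaching oxygen? How straight is the path of the hydride between metal and carbon? Does the carbonyl stretch along with the transfer? Do the nitrogens pull in toward Ir3 as the hydrogens leave? And what does the climb cost?

The hydride comes first. Before the step Ir3-H3 is 1.59 Å, at the saddle point 1.93 Å. Then the proton. N5-H5 is 1.02 Å before the step and 1.12 Å at the saddle point. At the transition state the hydride lies nearer to carbon than to the metal but still bridges both, and the proton is on the move. At the transition state the angle Ir3-H3-C4 comes to 153°. Next, the new bonds on the ketone partner. C4-H3 passes from 1.24 Å at the saddle to 1.10 Å after the step. After the step O7-H5 measures 0.98 Å. The saddle-point length of O7-H5 is left out, as the method fixes it less well. The carbonyl gets its own line in my notes. O7-C4 is 1.22 Å before the step, 1.32 Å in the transition state and 1.41 Å after the step. Last come the chelate nitrogens, both bonded to the metal at all three points. Before the step Ir3-N5 is 2.15 Å, at the transition state 2.10 Å, after the step 2.00 Å. Ir3-N1 is 2.13 Å before the step, 2.08 Å at the saddle point and 2.01 Å after the step.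

Some bookkeeping before the energies. OrbMol v2 was fitted to ωB97M-V/def2-TZVPD; a small network taught at this level on like steps corrected its electronic energies. The electronic energies hold no zero-point energy, and a hydrogen moves in this step. The scale is gas-phase electronic energy, from the first minimum. The forward direction has a barrier that comes to 16.0 kcal/mol. The barrier counts from one arrangement and conformer of the partners, and a lower one may exist. The second minimum sits 2.0 kcal/mol above the first, and from there the partners face a barrier that comes to 14.0 kcal/mol for the way back.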